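How high is the barrier of the step `C[C:5](=[O:2])[C:1](C1CCC1)=[C:7]=[O:4].C[C:6]#[CH:3]>>C[c:5]1[o:2][c:6](C)[cH:3][c:7](=[O:4])[c:1]1C1CCC1`, and how does that number move with the level of theory?

Start with the structures as drawn. C7 is the central carbon of the ketene, double-bonded to O4 and to C1. C1 carries the cyclobutyl ring and the acetyl carbon C5, whose carbonyl oxygen is O2. In the alkyne, C3 is the terminal carbon with its hydrogen, and C6 carries the methyl group.

The step drawn here, read from left to right, is a [4+2] cycloaddition of an alpha-oxoketene with an alkyne to a 4H-pyran-4-one.

Two bonds form, O2-C6 and C7-C3. In the drawn product, O2-C5 drops to a single bond, C1-C7 drops to a single bond, C3-C6 drops to a double bond and C5-C1 rises to a double bond. The product `Cc1cc(=O)c(C2CCC2)c(C)o1` has a six-membered ring that holds one oxygen.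

What height should the climb have, judging from the structures alone? The forecaster reasoned that alkynes were sluggish cycloaddition partners because their pi systems were stiff and unpolarized. It argued that this alkyne carried no activating group and that the barrier should not be low. The forecaster reasoned that the whole step should release energy. It argued that pi bonds of the alkyne and the cumulene would be traded for two sigma bonds. It thought that a conjugated pyranone ring would take the place of a reactive ketene.

What follows is electronic energy at ωB97M-V/def2-TZVP on geometries from B3LYP-D3(BJ)/def2-SVP in the gas phase wherever nothing else is named, with each barrier counted from the separated molecules. The calculation finds a 22.1 kcal/mol barrier in electronic energy above the separated molecules at ωB97M-V/def2-TZVP//B3LYP-D3(BJ)/def2-SVP in the gas phase. The blind forecast of 24.0 kcal/mol for the barrier in electronic energy above the separated molecules at ωB97M-V/def2-TZVP//B3LYP-D3(BJ)/def2-SVP in the gas phase came out 1.9 kcal/mol too high, which counts as a hit.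

The levels can now be set side by side. On the geometries optimised at B3LYP-D3(BJ)/def2-SVP, the saddle point's and those of the minima on both sides, the barrier in electronic energy above the separated molecules in the gas phase comes to 15.8 kcal/mol at B3LYP-D3(BJ)/def2-SVP, 22.0 kcal/mol at ωB97X-D/6-311+G(d,p), 20.0 kcal/mol at ωB97X-D/def2-SVP, 23.4 kcal/mol at ωB97X-D/def2-TZVP and 22.1 kcal/mol at ωB97M-V/def2-TZVP. Going from B3LYP-D3(BJ)/def2-SVP to ωB97X-D/def2-SVP//B3LYP-D3(BJ)/def2-SVP, in electronic energy in the gas phase, raises the barrier, counted from the separated molecules, by 4.2 kcal/mol. Next, going from B3LYP-D3(BJ)/def2-SVP to ωB97X-D/def2-TZVP//B3LYP-D3(BJ)/def2-SVP, in electronic energy in the gas phase, raises the barrier, counted from the separated molecules, by 7.6 kcal/mol. Last, going from B3LYP-D3(BJ)/def2-SVP to ωB97X-D/6-311+G(d,p)//B3LYP-D3(BJ)/def2-SVP, in electronic energy in the gas phase, raises the barrier, counted from the separated molecules, by 6.2 kcal/mol.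

Where does the step lead? The path closes on a -54.4 kcal/mol reaction energy in electronic energy between the minima at the two ends of the path at ωB97M-V/def2-TZVP//B3LYP-D3(BJ)/def2-SVP in the gas phase. The same path carries a -59.5 kcal/mol reaction energy in electronic energy between the minima at the two ends of the path at B3LYP-D3(BJ)/def2-SVP in the gas phase. The step also has a -58.4 kcal/mol reaction energy in electronic energy between the separate, relaxed molecules of the two sides at ωB97M-V/def2-TZVP//B3LYP-D3(BJ)/def2-SVP in the gas phase. The blind forecast of -52.0 kcal/mol for the reaction energy in electronic energy between the separate, relaxed molecules of the two sides at ωB97M-V/def2-TZVP//B3LYP-D3(BJ)/def2-SVP in the gas phase came out 6.4 kcal/mol too high.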